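Notes to self on `COc1cccc([CH2:1][CH2:8][O:3][C:6](SC)=[S:2])c1>>COc1cccc([CH:1]=[CH2:8])c1.CS[C:6](=[O:3])[SH:2]`. Reading the left side: C1 carries the methoxy-substituted benzene ring and H1, and it is bonded to C8, a methylene carbon. C8 carries O3, and O3 is bonded to C6. C6 is double-bonded to S2 and also bears a methylthio group. The methoxy group stays untouched on the benzene ring from left to right. On the right side stand `C=Cc1cccc(OC)c1` and `CSC(=O)S`.

As drawn, from left to right, this step is a Chugaev elimination.

Which bonds must change? H1 passes from C1 to S2: H1-C1 breaks and H1-S2 forms. C8-O3 breaks too. In the drawing, C1-C8 rises to a double bond, O3-C6 rises to a double bond, and C6-S2 drops to a single bond. At the saddle point the reacting atoms form a ring of six atoms: H1, C1, C8, O3, C6 and S2.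

The saddle point and the minima on both sides were optimised at B3LYP-D3(BJ)/def2-SVP, and every other level is a single point on those geometries. Open questions: how high is the barrier at each level, what is the reaction energy at each, and how far does each barrier stand from the value at the geometry's own level?

For bookkeeping, energies are given in electronic energy at B3LYP-D3(BJ)/def2-SVP in the gas phase and a barrier is counted from the reactant at its lowest located minimum, unless something else is named. The geometry's own level has a 37.8 kcal/mol barrier above the reactant at its lowest located minimum, in electronic energy at B3LYP-D3(BJ)/def2-SVP in the gas phase. The first single point brings a 40.2 kcal/mol barrier above the reactant at its lowest located minimum, in electronic energy at B3LYP/6-31G(d)//B3LYP-D3(BJ)/def2-SVP in the gas phase. Next in the row comes a 39.2 kcal/mol barrier above the reactant at its lowest located minimum, in electronic energy at B3LYP/def2-SVP//B3LYP-D3(BJ)/def2-SVP in the gas phase. Third among the single points stands a 38.8 kcal/mol barrier above the reactant at its lowest located minimum, in electronic energy at B3LYP-D3(BJ)/6-31G(d)//B3LYP-D3(BJ)/def2-SVP in the gas phase. The fourth has a 39.2 kcal/mol barrier above the reactant at its lowest located minimum, in electronic energy at PBE0-D3(BJ)/def2-TZVP//B3LYP-D3(BJ)/def2-SVP in the gas phase. The row closes with a 42.7 kcal/mol barrier above the reactant at its lowest located minimum, in electronic energy at ωB97X-D/def2-TZVP//B3LYP-D3(BJ)/def2-SVP in the gas phase.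

Now the reaction energies, in the same order of levels. The geometry's own level has a reaction energy of 12.1 kcal/mol between the separate, relaxed molecules of the two sides, in electronic energy at B3LYP-D3(BJ)/def2-SVP in the gas phase. The first single point brings a reaction energy of 10.0 kcal/mol between the separate, relaxed molecules of the two sides, in electronic energy at B3LYP/6-31G(d)//B3LYP-D3(BJ)/def2-SVP in the gas phase. Next comes a reaction energy of 6.9 kcal/mol between the separate, relaxed molecules of the two sides, in electronic energy at B3LYP/def2-SVP//B3LYP-D3(BJ)/def2-SVP in the gas phase. The third single point has a reaction energy of 15.2 kcal/mol between the separate, relaxed molecules of the two sides, in electronic energy at B3LYP-D3(BJ)/6-31G(d)//B3LYP-D3(BJ)/def2-SVP in the gas phase. The fourth has a reaction energy of 12.3 kcal/mol between the separate, relaxed molecules of the two sides, in electronic energy at PBE0-D3(BJ)/def2-TZVP//B3LYP-D3(BJ)/def2-SVP in the gas phase. The row closes with a reaction energy of 9.9 kcal/mol between the separate, relaxed molecules of the two sides, in electronic energy at ωB97X-D/def2-TZVP//B3LYP-D3(BJ)/def2-SVP in the gas phase.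

Then the shifts of the barrier, each against the geometry's own level, in that same order. Starting with the first single point, set against B3LYP-D3(BJ)/def2-SVP, B3LYP/6-31G(d)//B3LYP-D3(BJ)/def2-SVP raises the barrier, counted from the reactant at its lowest located minimum, by 2.4 kcal/mol; both barriers are in electronic energy in the gas phase. As for the dispersion term, at B3LYP-D3(BJ)/def2-SVP, in electronic energy, the D3(BJ) dispersion term lowers the barrier, counted from the reactant at its lowest located minimum, by 1.4 kcal/mol. Back in the row, set against B3LYP-D3(BJ)/def2-SVP, B3LYP-D3(BJ)/6-31G(d)//B3LYP-D3(BJ)/def2-SVP moves the barrier, counted from the reactant at its lowest located minimum, by 1.0 kcal/mol: the two values count as about the same; both barriers are in electronic energy in the gas phase. For the fourth single point, set against B3LYP-D3(BJ)/def2-SVP, PBE0-D3(BJ)/def2-TZVP//B3LYP-D3(BJ)/def2-SVP raises the barrier, counted from the reactant at its lowest located minimum, by 1.4 kcal/mol; both barriers are in electronic energy in the gas phase. At the end of the row, set against B3LYP-D3(BJ)/def2-SVP, ωB97X-D/def2-TZVP//B3LYP-D3(BJ)/def2-SVP raises the barrier, counted from the reactant at its lowest located minimum, by 4.9 kcal/mol; both barriers are in electronic energy in the gas phase.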